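Start with the bonds that have to be made and broken in `C[C-:5]([CH:6]=[CH2:2])[N+:8]#[C:7]C(F)F>>C[C:5]1=[CH:6][CH2:2][C:7](C(F)F)=[N:8]1`. In that drawing no bond breaks, and C7-C2 is the one bond that forms. As drawn, from left to right, this step is a 1,5-electrocyclisation of a C-vinyl nitrile ylide.

Read the left side with me. C5 carries the formal negative charge, a methyl group and the vinyl group made of C6 and C2, and it is bonded to N8. N8 carries the formal positive charge and holds a triple bond to C7, and C7 bears the difluoromethyl group. You will see that C7 and C2 are the two ends of an open chain, with C6, C5 and N8 between them.

Now read the right side. C5, C6, C2, C7 and N8 make a ring of five atoms, and the formal charges are gone. Count the ring yourself, going round from C5: C6, then C2, then C7, then N8, and back to C5. C5 still has its methyl group, C7 still has its difluoromethyl group, and N8 stands between them in the ring. C2, the methylene end of the vinyl group, is now bonded to C7. The drawing also asks for this: in the same step C5-C6 rises to a double bond, C6-C2 drops to a single bond and C7-N8 drops to a double bond.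

Two conventions come next, for everything that you will hear from here on. The level is B3LYP-D3(BJ)/def2-SVP in the gas phase, the energies are given in electronic energy and a barrier is counted from the minimum at the reactant end of the path, unless something else is named. Charges are IAO charges and bond orders are Wiberg bond orders in the IAO basis.

Now walk the path from the reactant end, and keep your eye on C7 and C2. Once 26% of the stretch of the path in which the bonds change lies behind, the electronic energy at B3LYP-D3(BJ)/def2-SVP in the gas phase has come to 10.6 kcal/mol above the minimum at the reactant end of the path; C7-C2 measures 2.53 Å (bond order 0.23). Where does the transition state lie? The transition state lies at 33% of the stretch of the path in which the bonds change. How high is it? The calculation gives a barrier that comes to 11.0 kcal/mol above the minimum at the reactant end of the path, in electronic energy at B3LYP-D3(BJ)/def2-SVP in the gas phase. Beside it stands a barrier that comes to 9.6 kcal/mol above the minimum at the reactant end of the path, in electronic energy at ωB97M-V/def2-TZVP//B3LYP-D3(BJ)/def2-SVP in the gas phase. Is this transition state early or late? Judged by how far the bond change has come at the transition state, 23% (under 40% early, over 60% late), the transition state is early; the per cent of the stretch says where it lies on the way, which is another measure. The path runs in one stage.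

Back to the one new bond. Where on the path does C7-C2 reach the midpoint of its change? C7-C2 reaches half of its change at 53% of the stretch of the path in which the bonds change. Stay with C7 and C2 and go on towards the product side of the path. Once 99% of the stretch of the path in which the bonds change lies behind, the electronic energy at B3LYP-D3(BJ)/def2-SVP in the gas phase has come to 31.8 kcal/mol below the minimum at the reactant end of the path; C7-C2 measures 1.65 Å (bond order 0.96). From the point at 99% of that stretch the energy has 14.3 kcal/mol yet to fall to the minimum at the product end of the path. The step comes out with a reaction energy of -46.1 kcal/mol between the minima at the two ends of the path, in electronic energy at B3LYP-D3(BJ)/def2-SVP in the gas phase. On the same geometries the more reliable ωB97M-V/def2-TZVP gives this step a reaction energy of -53.5 kcal/mol.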